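Groups first, read off `N[CH2:8][CH2:3][OH:9].CC(O)[C:7](=[O:1])[NH2:6]>>[O:9]=[CH2:3].CC(O)[C:7]([OH:1])([NH2:6])[CH2:8]N`: C8 carries an amino group, its neighbour C3 carries the hydroxyl oxygen O9 with H9 on it, and C7 is an amide carbon with O1 double-bonded, N6 as its amino group and, next door, a carbon holding a hydroxyl and a methyl. A class here gathers steps in which the same bonds change; in this step a carbon-carbon bond forms, a hydrogen-oxygen bond forms, a carbon-carbon bond breaks, a hydrogen-oxygen bond breaks, a carbon-oxygen single bond becomes a double bond and a carbon-oxygen double bond becomes a single bond; its fellow members are steps that start from two molecules, from a public data set, recomputed here. The class takes in which changing bonds share an atom and leaves out all else in a structure; in size the members go up to 10 non-hydrogen atoms.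

Who's who: `N[CH2:8][CH2:3][OH:9]` is ethanolamine and `CC(O)[C:7]([NH2:6])=[O:1]` is lactamide, a primary amide. Now the bonds. In ethanolamine, C3-C8 breaks and O9-H9 breaks. C8 goes over to the amide carbon with its amino group still on it, and the new C7-C8 bond forms. H9 goes over to the amide oxygen, where O1-H9 forms, and C7-O1 drops to a single bond. On the other end of the old chain, C3-O9 rises to a double bond. At the saddle point, six of the seven named atoms form a ring, namely C7, C8, C3, O9, H9 and O1, with N6 outside it. One product is formaldehyde, `[CH2:3]=[O:9]`, where C3 now bears just O9 and its two hydrogens. The other is `CC(O)[C:7]([NH2:6])([OH:1])[CH2:8]N`, where C7 now bears four single-bonded groups: the new hydroxyl of O1 and H9, the amino nitrogen N6, the aminomethyl carbon C8, and the carbon with the hydroxyl and methyl.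

Both barriers are electronic energies in the gas phase, counted from the separated molecules, on geometries from B3LYP-D3(BJ)/def2-SVP. At M06-2X/def2-TZVP this step's barrier is 77.9 kcal/mol, at ωB97M-V/def2-TZVP 80.5 kcal/mol: a move by +2.6 kcal/mol. Its class, 119 steps computed alike, has a median of +1.4 kcal/mol for that change, with eight of ten from -0.2 kcal/mol to +2.2 kcal/mol: this step lies over the upper end of that span. The class's median move, +1.4 kcal/mol, is smaller than the allowance, so it is the allowance that counts; what carries over to a next step computed alike is the barrier at M06-2X/def2-TZVP plus the class's median, with an allowance of 1.6 kcal/mol, as an estimate of the barrier at ωB97M-V/def2-TZVP: of the steps counted, eight of ten or more bear that out. This step's own barriers, 77.9 kcal/mol at M06-2X/def2-TZVP and 80.5 kcal/mol at ωB97M-V/def2-TZVP, differ by 2.6 kcal/mol; with the median added the sum reads 79.3 kcal/mol and misses by 1.2 kcal/mol: within the allowance; the allowance is the longer of the span's two sides from the median, so a step beyond the end nearer the median can still lie within the allowance. The 119 steps counted include this step.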